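In `CCO[C:6]#[CH:8].C[S:3][OH:7]>>CCO[C:6](=[CH2:8])[S@@:3](C)=[O:7]`, the bonds to be made are C8-H7 and C6-S3, and the bond to be broken is O7-H7. The step drawn here, read from left to right, is a syn addition of a sulfenic acid to an alkyne over five centres, giving the vinyl sulfoxide. The alkyne `[CH:8]#[C:6]OCC` is a terminal one: C8 carries a single hydrogen, and C6 carries the oxygen of an ethoxy group. The sulfenic acid `C[S:3][OH:7]` has a methyl group and O7 on S3, and H7 is bonded to O7. In the vinyl sulfoxide `[CH2:8]=[C:6](OCC)[S@@:3](C)=[O:7]`, C6 holds the ethoxy oxygen and S3, and C8 is a methylene end carrying the former H7 and the hydrogen it already had. C8-C6 is a triple bond in the alkyne and a double bond in the product. S3 bears the methyl group, C6 and a double bond to O7, and is drawn with a defined configuration. No structure was relaxed in a solvent model: each such model acts on the gas-phase geometries as they are; every barrier is taken from the separated molecules; all barriers rest on electronic energies from B3LYP-D3(BJ)/def2-SVP. For this step a barrier of 3.7 kcal/mol in the gas phase stands beside one of 5.8 kcal/mol in a conductor-like polarizable continuum model of toluene; that makes a shift of +2.1 kcal/mol. With 338 steps of this class counted, the barrier shifts by a median of +1.8 kcal/mol, in eight of ten steps by +1.4 kcal/mol to +2.1 kcal/mol; this step belongs to those counted and lies at the upper edge of that span. Where a further step of this class comes in, the barrier in the conductor-like model of toluene is estimated as the one in the gas phase plus 1.8 kcal/mol; the margin that goes with the estimate is 0.4 kcal/mol, the span's greatest distance from the median; that margin is on the change of medium alone. On the present step 3.7 kcal/mol plus 1.8 kcal/mol comes out at 5.5 kcal/mol; the barrier computed in the conductor-like model of toluene is 5.8 kcal/mol, a distance of 0.3 kcal/mol, inside the margin; had nothing been added, 2.1 kcal/mol would lie between the two.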